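Start from the drawing: `COC(=O)[N:4]=[N+:3]=[N-:2].CO[C:8](C)=[CH2:9]>>COC(=O)[N:4]1[N:3]=[N:2][CH2:9][C@@:8]1(C)OC`. N4 carries the ester group, while N2 is the open end of the azide, with no substituent. Next to them stand the two alkene carbons: C8 bears a methoxy group and a methyl group, and C9 is a methylene end. N4-C8 and N2-C9 form and close a five-membered ring. C8-C9 drops to a single bond, and so does N4-N3.

As drawn, from left to right, this step is a 1,3-dipolar cycloaddition of an azide to an alkene.

What can be said of the energy before any calculation? The forecaster reasoned that the methoxy oxygen pushes electron density onto C9. It thought the ester group on N4 would pull density out of the azide. It argued that this match would make the pair react faster than a plain azide and a plain alkene. The forecaster concluded that the barrier should sit below the typical value for azide additions. It expected the bending of the azide to keep the barrier from sinking further. For the overall change, the forecaster reasoned that two pi bonds would be traded for two sigma bonds. It expected the substituents at C8 to cost some energy in the product.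

A barrier means nothing until its kind of energy and its zero are fixed. Here energies are given in electronic energy at ωB97M-V/def2-TZVP//B3LYP-D3(BJ)/def2-SVP in the gas phase and a barrier is counted from the separated molecules, unless something else is named. On those terms the calculation arrives at a barrier that comes to 19.0 kcal/mol above the separated molecules, in electronic energy at ωB97M-V/def2-TZVP//B3LYP-D3(BJ)/def2-SVP in the gas phase. Concerning this climb, the blind forecast of 16.0 kcal/mol for the barrier in electronic energy above the separated molecules at ωB97M-V/def2-TZVP//B3LYP-D3(BJ)/def2-SVP in the gas phase was 3.0 kcal/mol too low.

Is bare electronic energy enough? Zero-point energy is the vibrational energy that a molecule keeps even at absolute zero. With that term included, the saddle point stands at a barrier that comes to 19.9 kcal/mol above the separated molecules, in electronic energy with zero-point energy at ωB97M-V/def2-TZVP//B3LYP-D3(BJ)/def2-SVP in the gas phase. Enthalpy brings a barrier that comes to 19.4 kcal/mol above the separated molecules, in enthalpy at ωB97M-V/def2-TZVP//B3LYP-D3(BJ)/def2-SVP in the gas phase. What of free energy? The harmonic treatment yields a barrier that comes to 32.6 kcal/mol above the separated molecules, in free energy (harmonic, 1 atm) at ωB97M-V/def2-TZVP//B3LYP-D3(BJ)/def2-SVP in the gas phase. Grimme's treatment of the low modes yields a barrier that comes to 33.3 kcal/mol above the separated molecules, in free energy (low modes after Grimme, 1 atm) at ωB97M-V/def2-TZVP//B3LYP-D3(BJ)/def2-SVP in the gas phase. A change of standard state brings a barrier that comes to 30.7 kcal/mol above the separated molecules, in free energy (harmonic, 1 M) at ωB97M-V/def2-TZVP//B3LYP-D3(BJ)/def2-SVP in the gas phase. With both changes in place, the calculation reaches a barrier that comes to 31.4 kcal/mol above the separated molecules, in free energy (low modes after Grimme, 1 M) at ωB97M-V/def2-TZVP//B3LYP-D3(BJ)/def2-SVP in the gas phase.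

Each of these starts from the separated molecules. Is that the only sensible place to begin? The two partners also form a complex, and from that minimum the count is a barrier that comes to 19.6 kcal/mol above the complex of the two partners, in electronic energy at ωB97M-V/def2-TZVP//B3LYP-D3(BJ)/def2-SVP in the gas phase. The free-energy counterpart is a barrier that comes to 22.1 kcal/mol above the complex of the two partners, in free energy (harmonic, 1 M) at ωB97M-V/def2-TZVP//B3LYP-D3(BJ)/def2-SVP in the gas phase. How far apart do the two zeros lie with the double-zeta basis? Counted from the complex of the two partners the barrier in electronic energy at B3LYP-D3(BJ)/def2-SVP in the gas phase is 3.9 kcal/mol higher than counted from the separated molecules. One caution: in a basis of this size each partner borrows the other's basis functions once the two are close, which lowers the complex and the transition state by a few kcal/mol against the separated molecules (basis-set superposition).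

Where does the step lead? The path ends with a reaction energy that comes to -27.3 kcal/mol between the minima at the two ends of the path, in electronic energy at ωB97M-V/def2-TZVP//B3LYP-D3(BJ)/def2-SVP in the gas phase. The separated species have a reaction energy that comes to -29.2 kcal/mol between the separate, relaxed molecules of the two sides, in electronic energy at ωB97M-V/def2-TZVP//B3LYP-D3(BJ)/def2-SVP in the gas phase. The blind forecast of -31.0 kcal/mol for the reaction energy in electronic energy between the separate, relaxed molecules of the two sides at ωB97M-V/def2-TZVP//B3LYP-D3(BJ)/def2-SVP in the gas phase was 1.8 kcal/mol too low, which counts as a hit.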